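`C=CC[N+:6](=[CH2:2])[O-:9].N#CC[CH:4]=[CH2:5]`

The ring of atoms in which the bonds change is made up of C2, N6 and O9 from one molecule and of C4 and C5 from the other, in the step `C=CC[N+:6](=[CH2:2])[O-:9].N#CC[CH:4]=[CH2:5]>>C=CC[N:6]1[CH2:2][CH2:5][C@H:4](CC#N)[O:9]1`. As drawn, from left to right, this step is a 1,3-dipolar cycloaddition of a nitrone to an alkene.

The left side holds two molecules. The nitrone `C=CC[N+:6](=[CH2:2])[O-:9]` contains the carbon-nitrogen double bond C2-N6, and C2 is a methylene end. N6 carries the formal positive charge and an allyl group, while O9 carries the formal negative charge. The alkene `[CH2:5]=[CH:4]CC#N` contains the double bond C4-C5, in which C5 is a methylene end and C4 bears one hydrogen and the cyanomethyl group. The right side holds a single molecule, the isoxazolidine `C=CC[N:6]1[CH2:2][CH2:5][C@H:4](CC#N)[O:9]1`, a saturated five-membered ring of one oxygen, one nitrogen and three carbons. Two bonds form in this step. The new bond C2-C5 joins the two methylene ends, and the new bond O9-C4 joins the oxygen to the carbon that bears the cyanomethyl group. C2-N6 drops to a single bond, and C4-C5 drops to a single bond. The product carries formal charges on neither N6 nor O9. C4 is a stereocentre in the product, drawn with one defined configuration.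

Each reaction energy is the difference between the separate, relaxed molecules of the two sides: what the product side has, less what the reactant side has; everything here is at B3LYP-D3(BJ)/def2-SVP in the gas phase, the geometries and harmonic frequencies too; throughout this class two molecules become one; each species counts as an ideal gas at 1 atm, 298.15 K. For this step the calculation gives a reaction energy of -35.7 kcal/mol in electronic energy and of -18.1 kcal/mol in free energy: its correction is +17.6 kcal/mol. The entropy term alone comes to +14.1 kcal/mol: the product is one molecule where two moved and turned freely, and that motion is now vibration; zero-point energy and thermal enthalpy make up the other +3.5 kcal/mol of the correction. Class aside, over 22,021 computed steps in which two molecules become one, none larger than 28 non-hydrogen atoms, the corrections have their median at +18.1 kcal/mol; +16.1 kcal/mol to +19.7 kcal/mol holds four in five; a step of an unknown class can go by this: add 18.1 kcal/mol to its electronic reaction energy, give or take 2.0 kcal/mol. That margin comes from the classes counted, most of them cycloadditions, and does not hold for every class: many steps that join two molecules add only about 15 kcal/mol. In this class by itself 493 steps are counted: a median correction of +17.5 kcal/mol, with four in five from +16.6 kcal/mol to +18.5 kcal/mol; the step told here stands inside that range. Knowing the class sharpens the estimate: add 17.5 kcal/mol to the electronic reaction energy of a further step to reach the one in free energy, margin 1.0 kcal/mol, as far as that range reaches from the median; what the margin covers is the correction's spread, not the error of a reaction energy. This step by the coarser rule: -17.6 kcal/mol, against -18.1 kcal/mol from the calculation, a gap of 0.5 kcal/mol, inside that rule's margin of 2.0 kcal/mol. The class's rule yields -35.7 kcal/mol plus 17.5 kcal/mol, that is -18.2 kcal/mol, and leaves 0.1 kcal/mol to the computed -18.1 kcal/mol: inside the class's margin of 1.0 kcal/mol; the nearer estimate is the class's.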